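`[H]/N=[CH:7]\[C:2](=C)[N:8](N)[NH2:1]`

Which bonds have to be made and broken among N1, C2, C7 and N8 in `[H]/N=[CH:7]\[C:2](=C)[N:8](N)[NH2:1]>>C=[C:2]=[N:8]N.[H]/N=[CH:7]\[NH2:1]`? In this step a carbon-nitrogen bond forms, a carbon-carbon bond breaks, a nitrogen-nitrogen bond breaks and a carbon-nitrogen single bond becomes a double bond; the steps of its class, steps that start from one molecule, taken from a public data set and computed anew, all share this pattern of bonds between the same elements. Membership goes by the changing bonds and by which of them share an atom, not by what else the molecule bears; the largest member has 9 non-hydrogen atoms.

The reactant `[H]/N=[CH:7]\[C:2](=C)[N:8](N)[NH2:1]` is one open-chain molecule in which every atom is neutral as drawn. N8 carries three single bonds: one to C2, one to the amino nitrogen N1 and one to a further amino group. C2 is an alkene carbon, with a double bond to a terminal methylene group and single bonds to C7 and N8. C7 carries one hydrogen, a double bond to an imine nitrogen that bears one hydrogen of its own, and a single bond to C2. N1 bears two hydrogens and is joined to N8 alone.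

N8-N1 breaks and N1-C7 forms. C2-C7 breaks, and that cuts the chain into two molecules. N8-C2 rises to a double bond. At the saddle point N1, C7, C2 and N8 form a ring of four atoms. In the product `C=[C:2]=[N:8]N`, C2 bears two double bonds, one to the methylene carbon and one to N8, and N8 keeps its amino group as its remaining partner. In the product `[H]/N=[CH:7]\[NH2:1]`, C7 bears the imine nitrogen, its hydrogen and the new single bond to N1.

The two barriers told here count from the minimum at the reactant end of the path; in this class one molecule passes through the saddle point; all at B3LYP-D3(BJ)/def2-SVP, geometries and harmonic frequencies too, as an ideal gas at 298.15 K and 1 atm. A free energy of activation holds more than the electronic barrier: the changes in zero-point energy and thermal enthalpy, and the entropy change times minus the temperature. In free energy the barrier of this step reads 61.2 kcal/mol, in electronic energy 64.0 kcal/mol: they differ by the correction, -2.8 kcal/mol. Counted over 55 of the class's steps, the correction has a median of -2.7 kcal/mol; the middle four fifths reach from -4.3 kcal/mol to -1.0 kcal/mol; the step told here lies inside that range. With 2.7 kcal/mol taken off, the electronic barrier met the barrier in free energy within 1.7 kcal/mol in at least four of five counted steps; the same serves for a further step of the class. The rule's answer for this step is 61.3 kcal/mol, the calculated barrier 61.2 kcal/mol; they part by 0.1 kcal/mol: inside the margin.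

How often such an estimate holds was counted on some computed cases of the class; for further cases it may hold less often.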